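Notes to self on what "the barrier" means for one saddle point. Start with the molecules, nothing computed in view.

On the azide, `COC[N:8]=[N+:6]=[N-:9]`, the substituted end N8 carries a methoxymethyl group: a methylene sits directly on N8, with the oxygen one atom further out. N6 is the central nitrogen and N9 the bare end. On the alkene, `CN(C)/[CH:5]=[CH:3]/C#N`, C5 carries a dimethylamino group and C3 carries a cyano group, and each of these two carbons keeps one hydrogen. The whole step as drawn is `COC[N:8]=[N+:6]=[N-:9].CN(C)/[CH:5]=[CH:3]/C#N>>COC[N:8]1[N:6]=[N:9][C@@H:5](N(C)C)[C@@H:3]1C#N`.

As drawn, from left to right, this step is a 1,3-dipolar cycloaddition of an azide to an alkene.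

Two bonds form: N8-C3 and N9-C5. N8 joins the carbon with the cyano group, and N9 joins the carbon with the dimethylamino group. C3-C5 drops to a single bond, and N8-N6 drops to a single bond. The product is a five-membered ring of three nitrogens and two carbons, with the methoxymethyl group on a ring nitrogen and the other two groups on neighbouring ring carbons.

How high is the saddle point between these two ends? And when a height is quoted, what exactly is being quoted? One saddle point can carry several numbers, all of them correct.

Convention first: what follows is electronic energy at ωB97M-V/def2-TZVP on geometries from B3LYP-D3(BJ)/def2-SVP in the gas phase, with each barrier counted from the separated molecules, wherever nothing else is named. Here the calculation arrives at a barrier of 27.3 kcal/mol at ωB97M-V/def2-TZVP//B3LYP-D3(BJ)/def2-SVP in the gas phase, in electronic energy, above the separated molecules.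

Now keep the structures fixed and swap only the method behind the energy. What height comes out then? Side by side, on the geometries optimised at B3LYP-D3(BJ)/def2-SVP, the saddle point's and those of the minima on both sides, the barrier in electronic energy above the separated molecules in the gas phase comes to 22.1 kcal/mol at B3LYP-D3(BJ)/def2-SVP, 24.5 kcal/mol at M06-2X/6-31G(d), 21.9 kcal/mol at PBE0-D3(BJ)/def2-SVP, 26.1 kcal/mol at ωB97X-D/def2-SVP and 27.3 kcal/mol at ωB97M-V/def2-TZVP.

Each of the other levels can also be held against the level that produced the geometries. Going through them in turn, set against B3LYP-D3(BJ)/def2-SVP, M06-2X/6-31G(d)//B3LYP-D3(BJ)/def2-SVP raises the barrier, counted from the separated molecules, by 2.4 kcal/mol; both barriers are in electronic energy in the gas phase. Next in line, set against B3LYP-D3(BJ)/def2-SVP, PBE0-D3(BJ)/def2-SVP//B3LYP-D3(BJ)/def2-SVP moves the barrier, counted from the separated molecules, by 0.2 kcal/mol: the two values count as about the same; both barriers are in electronic energy in the gas phase. And for the third, set against B3LYP-D3(BJ)/def2-SVP, ωB97X-D/def2-SVP//B3LYP-D3(BJ)/def2-SVP raises the barrier, counted from the separated molecules, by 4.0 kcal/mol; both barriers are in electronic energy in the gas phase.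

Last question: what energy separates the two ends of the path?

The step closes with a -4.3 kcal/mol reaction energy at B3LYP-D3(BJ)/def2-SVP in the gas phase, in electronic energy, between the minima at the two ends of the path. It also shows a -12.4 kcal/mol reaction energy at ωB97M-V/def2-TZVP//B3LYP-D3(BJ)/def2-SVP in the gas phase, in electronic energy, between the minima at the two ends of the path.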